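`C[N:8]([C:5](=O)O)[CH:7](C)[NH2:9]`

What has to be made and what has to be broken among the bonds C5-N9, N8-C5, C7-N9 and C7-N8? You read that off the reaction as drawn: `C[N:8]([C:5](=O)O)[CH:7](C)[NH2:9]>>C/[N:8]=[CH:7]\C.O=[C:5](O)[NH2:9]`. The steps of one class all share one pattern of changing bonds between the same elements; in this step a carbon-nitrogen bond forms, two carbon-nitrogen bonds break and a carbon-nitrogen single bond becomes a double bond; the members are steps that start from one molecule, taken from a public data set and computed anew. For the class it counts which bonds change and which of them share an atom, nothing else in the molecule; no member has more than 10 non-hydrogen atoms.

Start with the left side. What is the reactant? It is one molecule, a substituted carbamic acid. C5 bears a carbonyl oxygen and a hydroxyl group, and it is bonded to N8. N8 is a tertiary nitrogen: its three bonds go to a methyl group, to C5 and to C7. C7 bears one hydrogen, a methyl group and N8, and its fourth bond goes to N9, a primary amino nitrogen with two hydrogens. You therefore have two nitrogens on the one carbon C7.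

Now, what has to happen to N9? C5-N9 forms, and C7-N9 breaks. What happens to N8? N8-C5 breaks, and C7-N8 rises to a double bond. At the saddle point the reacting atoms C5, N8, C7 and N9 form a ring of four atoms.

And what stands on the right? Two molecules. One is an imine with its new double bond between C7 and N8; the other is the parent carbamic acid, where C5 now bears the amino nitrogen N9.

In this class one molecule passes through the saddle point; level, geometries and harmonic frequencies: B3LYP-D3(BJ)/def2-SVP, gas phase; both barriers count from the minimum at the reactant end of the path. The zero-point energy is the vibrational energy left at absolute zero; the saddle point's share less the starting point's is added to the electronic barrier. This step's barrier: 66.7 kcal/mol in electronic energy, 63.9 kcal/mol with zero-point energy; the correction is -2.8 kcal/mol. In the 156 steps counted for this class the median correction is -2.5 kcal/mol, four in five from -3.6 kcal/mol to -1.6 kcal/mol; this step's correction lies inside that range. An estimate for a further step of the class: its electronic barrier with 2.5 kcal/mol taken off, give or take 1.1 kcal/mol; at least four counted steps in five bear that out. Here: 64.2 kcal/mol with the median correction, 63.9 kcal/mol by the calculation: 0.3 kcal/mol apart, inside the margin.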